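The ring of atoms in which the bonds change is assembled from two molecules, and the reaction as drawn names them: `FC(F)(F)c1ccc([N:7]=[N+:6]=[N-:3])cc1.NC(=O)[CH:2]=[CH2:9]>>NC(=O)[C@H:2]1[N:7](c2ccc(C(F)(F)F)cc2)[N:6]=[N:3][CH2:9]1`. The step drawn here, read from left to right, is a 1,3-dipolar cycloaddition of an azide to an alkene.

The azide `[N-:3]=[N+:6]=[N:7]c1ccc(C(F)(F)F)cc1` is an aryl azide with a chain of three nitrogens. N7 is bonded to a benzene ring, N6 is the central nitrogen with the formal positive charge, and N3 is the terminal nitrogen with the formal negative charge. The benzene ring carries a trifluoromethyl group para to N7, so the three fluorines stand on one carbon, attached at the ring position opposite the carbon that is bonded to N7. The alkene `[CH2:9]=[CH:2]C(N)=O` is acrylamide. Its double bond joins C2 to C9. C2 bears one hydrogen and a primary amide group, attached through the carbonyl carbon, and the amide nitrogen bears two hydrogens. C9 is a methylene end with two hydrogens.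

Two bonds form in the same step. N7-C2 joins the nitrogen bearing the aryl group to the carbon bearing the amide group, and N3-C9 joins the terminal nitrogen to the methylene end. C2-C9 drops to a single bond, and N7-N6 drops to a single bond. Between N3 and N6 the drawing shows a double bond on both sides of the arrow, and no bond breaks as drawn. At the saddle point the reacting atoms N7, N6, N3, C9 and C2 form a ring of five atoms. Among them, N6 and N3 carry no substituent, N7 carries the aryl group, C2 carries the amide group and a hydrogen, and C9 carries two hydrogens.

The product `NC(=O)[C@@H:2]1[CH2:9][N:3]=[N:6][N:7]1c1ccc(C(F)(F)F)cc1` is a triazoline, a neutral five-membered ring as drawn, with the formal charges of the azide gone. Its aryl group and its amide group stand on neighbouring ring atoms, N7 and C2. C2 is now a stereocentre, bonded to N7, C9, the amide carbon and a hydrogen, and the product is drawn as one enantiomer.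

Energies are electronic, at B3LYP-D3(BJ)/def2-SVP in the gas phase, counted from the complex of the two partners; how far a bond has come means the share made of its change in Wiberg bond order between the path's two ends. 20.6 kcal/mol is the barrier, -16.4 kcal/mol the reaction energy. At the saddle point N7-C2 measures 2.21 Å (bond order 0.30) and N3-C9 measures 1.99 Å (bond order 0.45). At the saddle point the two forming bonds have come 38% of their way on the mean; its class, 434 steps computed alike, has a median of 35%, with eight of ten from 26% to 39%: this step lies at the upper edge of that span, within a point of its end. Up to a reaction energy of -21.0 kcal/mol, their median, these steps make up the more downhill half, with saddle points at a median of 34%; the other half at 37%: in this class the bonds have come less far at the saddle points of the more downhill steps; this step is of the less downhill half. The 87 classes computed alike, cut in three by their median reaction energies: in the most downhill third (-107.9 kcal/mol to -31.5 kcal/mol) the classes' saddle points lie at a median of 27%, in the middle third at 39%, in the third at the uphill end (-9.5 kcal/mol to +39.7 kcal/mol) at 51%; this step's class, at -21.0 kcal/mol, is of the middle third; for related steps textbooks know this direction, the more downhill the earlier the saddle point, as the Hammond postulate. On a next step of this step's class allow for 9 points to either side of the class's median: eight of ten or more of its steps lie within that; less far the more downhill that next step is.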